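Two groups stand next to the reacting atoms in `c1ccc([N+:2](=[CH2:8])[O-:1])cc1.CN(C)[CH:6]=[CH2:5]>>CN(C)[C@@H:6]1[CH2:8][N:2](c2ccccc2)[O:1][CH2:5]1`: a phenyl group on N2 and a dimethylamino group on C6. N2 carries the formal positive charge and is bonded to O1, which carries the formal negative charge, and to the methylene carbon C8. The other end of the alkene, C5, is also a methylene end, with no group on it.

Which atoms have to meet? The product answers that. C8 is bonded there to C6, the carbon with the dimethylamino group, and O1 is bonded to C5. So two bonds form, C8-C6 and O1-C5, and the product holds a ring of five atoms: C6, C8, N2, O1 and C5. C8-N2 drops to a single bond, and C6-C5 drops to a single bond. The phenyl group stays on N2, and the dimethylamino group stays on C6.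

As drawn, from left to right, this step is a 1,3-dipolar cycloaddition of a nitrone to an alkene.

Where was the saddle point of this step found? It was optimised at B3LYP-D3(BJ)/def2-SVP, and so were the minima on both sides. At the saddle point the reacting atoms form a ring of five atoms, and the shape is endo. Every other level in this text is a single point on those structures.

Two questions stand open. How far does the barrier of this one saddle point differ from level to level, and how far does the reaction energy? The setting, unless another is named: electronic energy, B3LYP-D3(BJ)/def2-SVP, the gas phase, with a barrier measured from the separated molecules.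

The shifts come before the barriers themselves. At B3LYP-D3(BJ)/def2-SVP, in electronic energy, the D3(BJ) dispersion term lowers the barrier, counted from the separated molecules, by 9.8 kcal/mol. Next, going from B3LYP-D3(BJ)/def2-SVP to M06-2X/6-311+G(d,p)//B3LYP-D3(BJ)/def2-SVP, in electronic energy in the gas phase, raises the barrier, counted from the separated molecules, by 5.4 kcal/mol. With the same functional and another basis set, going from B3LYP-D3(BJ)/def2-SVP to M06-2X/def2-TZVP//B3LYP-D3(BJ)/def2-SVP, in electronic energy in the gas phase, raises the barrier, counted from the separated molecules, by 7.4 kcal/mol. On these structures again, going from B3LYP-D3(BJ)/def2-SVP to PBE0-D3(BJ)/def2-TZVP//B3LYP-D3(BJ)/def2-SVP, in electronic energy in the gas phase, raises the barrier, counted from the separated molecules, by 3.4 kcal/mol. Finally, going from B3LYP-D3(BJ)/def2-SVP to ωB97X-D/6-311+G(d,p)//B3LYP-D3(BJ)/def2-SVP, in electronic energy in the gas phase, raises the barrier, counted from the separated molecules, by 6.1 kcal/mol.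

What are the barriers themselves, taken in the same order of levels? One set of structures, the saddle point and the minima on both sides as optimised at B3LYP-D3(BJ)/def2-SVP, gives a barrier in electronic energy above the separated molecules in the gas phase of 10.7 kcal/mol at B3LYP-D3(BJ)/def2-SVP, 20.5 kcal/mol at B3LYP/def2-SVP, 16.1 kcal/mol at M06-2X/6-311+G(d,p), 18.1 kcal/mol at M06-2X/def2-TZVP, 14.1 kcal/mol at PBE0-D3(BJ)/def2-TZVP and 16.8 kcal/mol at ωB97X-D/6-311+G(d,p).

The second question concerns the two ends of the step, the separated molecules and the ring. What energy lies between them, level by level? The optimised structures yield a reaction energy that comes to -28.0 kcal/mol between the separate, relaxed molecules of the two sides, in electronic energy at B3LYP-D3(BJ)/def2-SVP in the gas phase. The same two ends give a reaction energy that comes to -19.4 kcal/mol between the separate, relaxed molecules of the two sides, in electronic energy at B3LYP/def2-SVP//B3LYP-D3(BJ)/def2-SVP in the gas phase. Another level brings a reaction energy that comes to -32.4 kcal/mol between the separate, relaxed molecules of the two sides, in electronic energy at M06-2X/6-311+G(d,p)//B3LYP-D3(BJ)/def2-SVP in the gas phase. Another basis set brings a reaction energy that comes to -30.4 kcal/mol between the separate, relaxed molecules of the two sides, in electronic energy at M06-2X/def2-TZVP//B3LYP-D3(BJ)/def2-SVP in the gas phase. The remaining two levels give a reaction energy that comes to -30.1 kcal/mol between the separate, relaxed molecules of the two sides, in electronic energy at PBE0-D3(BJ)/def2-TZVP//B3LYP-D3(BJ)/def2-SVP in the gas phase and a reaction energy that comes to -30.5 kcal/mol between the separate, relaxed molecules of the two sides, in electronic energy at ωB97X-D/6-311+G(d,p)//B3LYP-D3(BJ)/def2-SVP in the gas phase.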